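Which bonds does the step `CS[C:6](=[S:3])[O:7][C@@H:8](C)[CH2:2]C#N>>CS[C:6]([SH:3])=[O:7].C/[CH:8]=[CH:2]\C#N` make and break, and what stands on its two sides?

The step drawn here, read from left to right, is a Chugaev elimination.

H2-S3 is the new bond on the product side, while H2-C2 and C8-O7 are gone, H2 passing from C2 to S3. The reactant side holds one molecule, `CS[C:6](=[S:3])[O:7][C@@H:8](C)[CH2:2]C#N`, a dithiocarbonate. In it C6 carries a methylsulfanyl group, the thione sulfur S3 and O7, and O7 is joined to C8. C8 is a stereocentre and bears a methyl group and one hydrogen atom. Its neighbour C2 is a methylene carbon that bears H2, a further hydrogen atom and the cyano group. At the transition state the reacting atoms form a ring of six atoms. The product side holds two molecules. One is `CS[C:6](=[O:7])[SH:3]`, where C6 carries the methylsulfanyl group, S3 as a thiol sulfur and O7 as a carbonyl oxygen: O7-C6 rises to a double bond and C6-S3 drops to a single bond. The other is the nitrile `C/[CH:8]=[CH:2]\C#N`, where C2-C8 rises to a double bond, with the methyl group on C8 and the cyano group on C2 drawn cis to each other.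

A reaction energy is the difference between the separate, relaxed molecules of the two sides; both levels are run on one set of geometries, from B3LYP-D3(BJ)/def2-SVP; electronic energies in the gas phase are used throughout. This step's reaction energy is 12.9 kcal/mol at B3LYP-D3(BJ)/def2-SVP and 12.0 kcal/mol at ωB97M-V/def2-TZVP; the shift is -0.9 kcal/mol. Within the class, over 148 counted steps, the median shift is -2.2 kcal/mol and eight of ten fall between -3.2 kcal/mol and -0.7 kcal/mol; this step, one of those counted, lies inside that span. On a further step of the class, the class's rule gives its reaction energy at ωB97M-V/def2-TZVP as the one at B3LYP-D3(BJ)/def2-SVP less 2.2 kcal/mol; the margin is 1.5 kcal/mol, that span's farthest reach from its median; such a margin covers the move from one level to the other and says nothing of the error left at the second. This step by the rule: 12.9 kcal/mol less 2.2 kcal/mol comes to 10.7 kcal/mol, where ωB97M-V/def2-TZVP gives 12.0 kcal/mol, a gap of 1.3 kcal/mol, inside the margin.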